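`O=C1CC[N+:4](=[CH2:1])[N-:3]1.CCO[C:2](C)=[CH2:7]`

A carbonyl group stands on N3 and a ring methylene group on N4, while an ethoxy group and a methyl group stand on C2, as the reaction drawn shows: `O=C1CC[N+:4](=[CH2:1])[N-:3]1.CCO[C:2](C)=[CH2:7]>>CCO[C@@:2]1(C)[CH2:1][N:4]2CCC(=O)[N:3]2[CH2:7]1`. The step drawn here, read from left to right, is a 1,3-dipolar cycloaddition of an azomethine imine to an alkene. The azomethine imine `[CH2:1]=[N+:4]1CCC(=O)[N-:3]1` is a five-membered ring in which N3 is bonded to N4, the carbonyl carbon is bonded to N3, and two methylene carbons link that carbonyl carbon to N4. N4 carries the formal positive charge and a double bond to the exocyclic methylene carbon C1, and N3 carries the formal negative charge. The alkene `[CH2:7]=[C:2](C)OCC` is an enol ether: C2 holds the ethoxy oxygen and the methyl group, and its double bond runs to the terminal methylene carbon C7. Two bonds form in this step, C1-C2 and N3-C7. C1-N4 drops to a single bond, and C2-C7 drops to a single bond. The product `CCO[C@@:2]1(C)[CH2:1][N:4]2CCC(=O)[N:3]2[CH2:7]1` holds a new five-membered ring of C1, C2, C7, N3 and N4, fused to the first ring along the nitrogen-nitrogen bond, and both formal charges are gone. C2 is now a quaternary carbon bearing the ethoxy group, the methyl group, C1 and C7. One level throughout, B3LYP-D3(BJ)/def2-SVP, geometries and harmonic frequencies included; 298.15 K, ideal gases at 1 atm each; in this class two molecules meet at the saddle point; each barrier is taken from the separated molecules. To the electronic barrier are added the changes in zero-point energy and thermal enthalpy and the entropy term, which is minus the temperature times the change in entropy. In free energy the barrier of this step reads 29.1 kcal/mol, in electronic energy 14.2 kcal/mol: they differ by the correction, +14.9 kcal/mol. At the saddle point the two partners travel and tumble as one body; the free motion that is lost shows in the entropy term, +14.3 kcal/mol by itself. Four in five corrections among 339 counted steps of this class fall between +14.2 kcal/mol and +16.0 kcal/mol; the median is +15.1 kcal/mol; the step told here lies inside that range. The class's lesson for a further step: electronic barrier plus 15.1 kcal/mol for the barrier in free energy; a margin of 0.9 kcal/mol covered at least four in five counted steps. Applied here the rule yields 29.3 kcal/mol, the calculation 29.1 kcal/mol; that leaves 0.2 kcal/mol, which is inside the margin.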